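`C/[CH:6]=[C:3](/N)[CH:5]=O`

Question: what does replacing the amino group on C3 by a methyl group do to the barrier of the shift of H5 from C5 to C6, and what differs at the two saddle points?

Read the structures as drawn. The amino member is `C/[CH:6]=[C:3](/N)[CH:5]=O` and gives `C[CH2:6][C:3](N)=[C:5]=O`; the methyl member is `C/[CH:6]=[C:3](/C)[CH:5]=O` and gives `C[CH2:6][C:3](C)=[C:5]=O`. In each reactant H5 sits on the aldehyde carbon C5, which also carries the oxygen. C5 is bonded to C3, and C3 is doubly bonded to C6, which carries a methyl group and one hydrogen. Between reactant and product C5-H5 breaks and C6-H5 forms. C3-C6 drops to a single bond and C3-C5 rises to a double bond. The reacting atoms C5, C3, C6 and H5 make a ring of four atoms at the transition state. The varied group stands on C3. C3 is bonded to both carbons that exchange H5, and it holds no bond to H5 in any of the drawn structures.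

From the structures alone, the forecaster reasoned that the nitrogen lone pair would donate through the carbon-carbon double bond into the carbonyl group (a mistake, as nitrogen on C3 donates towards C6 and is only cross-conjugated with the carbonyl) and would stabilise the amino reactant. The forecaster thought that a methyl group would give nothing comparable. At the saddle point the forecaster pictured an allyl-like three-carbon frame whose frontier orbital would have a node at the middle carbon, so a donor there should give little back. The forecaster also argued that a donor next to the ketene carbon would not help the product side. It reasoned that the amino member would therefore need the greater activation energy, and it expected a clear margin.

An energy is now needed, and the convention is this: unless something else is named, an energy here is an electronic energy at B3LYP-D3/TZVP in the gas phase, and a barrier is counted from the reactant as the data set optimised it on its own. The energies are the RGD1 data set's own, at B3LYP-D3/TZVP; the set assigned each saddle point to its reaction with a trained classifier and reports no path followed from any of them at a DFT level; bond orders and charges are ours, at B3LYP-D3(BJ)/def2-SVP on the data set's geometries. For the two barriers the calculation gives the following result: the blind forecast that the methyl member would have the lower barrier does not hold: the barrier in electronic energy at B3LYP-D3/TZVP in the gas phase (above the reactant as the data set optimised it on its own) for the amino member, 68.2 kcal/mol, is lower than that for the methyl member, 71.7 kcal/mol. Taken from one member to the other, the barrier in electronic energy at B3LYP-D3/TZVP in the gas phase (above the reactant as the data set optimised it on its own) of the amino member lies 3.5 kcal/mol below that of the methyl member. On the size of the gap: the blind forecast of 5.0 kcal/mol for the gap by which the methyl member would lie below the other, both barriers taken in electronic energy at B3LYP-D3/TZVP in the gas phase (above the reactant as the data set optimised it on its own), came out 8.5 kcal/mol too large.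

Now the product side. According to the calculation, the reaction energy in electronic energy at B3LYP-D3/TZVP in the gas phase (between the molecules of the two sides, each as the data set optimised it on its own) for the methyl member, 3.9 kcal/mol, is lower than that for the amino member, 12.2 kcal/mol.

Next come the two saddle points, bond by bond. For the bond that forms, the calculation gives that C6-H5 at the transition state of the methyl member, 1.56 Å, is longer than that bond at the transition state of the amino member, 1.50 Å. For the bond that breaks, it gives that C5-H5 at the transition state of the amino member, 1.41 Å, is longer than that bond at the transition state of the methyl member, 1.36 Å. Within the amino member, C5-H5 at the transition state of the amino member, 1.41 Å, is shorter than C6-H5, 1.50 Å. Within the methyl member, C6-H5 at the transition state of the methyl member, 1.56 Å, is longer than C5-H5, 1.36 Å.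

A word on how bond change is counted: the bond orders are of Wiberg's kind, in the IAO basis, at B3LYP-D3(BJ)/def2-SVP on the data set's geometries. By that count, the transition state is central in both members, and the two members are about the same in the mean share of their change in bond order that the two forming and breaking bonds have made and the synchronicity, all at the transition state.

Which distance at the transition state goes with the lower barrier in this pair?

In this pair the lower barrier in electronic energy at B3LYP-D3/TZVP in the gas phase goes with the shorter C6-H5 distance at the transition state.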